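Which bonds change between which atoms in `C[C@@H:4]1[CH:3]=[C:6](Br)[CH2:1][S:2]1(=O)=O>>C/[CH:4]=[CH:3]/[C:6](Br)=[CH2:1].O=[S:2]=O`, and how high is the barrier of this step?

As drawn, from left to right, this step is a cheletropic loss of sulfur dioxide from a 3-sulfolene to a diene.

On C4 sits a methyl group, on C6 a bromine atom, and on S2 two oxygen atoms, each drawn with a double bond to sulfur. C4 also carries one hydrogen and is the one stereocentre of the reactant; C3 has one hydrogen and C1 has two. The reactant `C[C@@H:4]1[CH:3]=[C:6](Br)[CH2:1][S:2]1(=O)=O` is a ring of five atoms, running S2, C4, C3, C6, C1 and back to S2. Its one carbon-carbon double bond joins C3 to C6, which places the bromine atom on a doubly bonded carbon and the methyl group on C4, the neighbour of C3. Sulfur is held in the ring by two bonds, one to each side: to C4, with its methyl group, and to C1, a methylene carbon bonded to C6.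

Five bonds change in this step. C4-S2 breaks and C1-S2 breaks, the ring opens, and S2 leaves with both its oxygen atoms as `O=S=O`. C4-C3 rises to a double bond, C6-C1 rises to a double bond, and C3-C6 drops to a single bond. The carbon-bromine bond and the bond from C4 to its methyl carbon stand unchanged. New in the diene `[CH2:1]=[C:6](Br)/[CH:3]=[CH:4]/C` are an open chain and two carbon-carbon double bonds linked through C3-C6: C4 bears the methyl group and one hydrogen and is a stereocentre no longer, the C4-C3 double bond is drawn trans, and C1 is a methylene end beside the bromine-bearing C6.

Both barriers count from the reactant at its lowest located minimum, at B3LYP-D3(BJ)/def2-SVP in the gas phase, with geometries and harmonic frequencies of that level; in this class one molecule passes through the saddle point. Vibrations keep half a quantum each even at absolute zero: the zero-point energy; its change on the way to the saddle point goes into the barrier. A correction of -2.2 kcal/mol leads from 19.4 kcal/mol in electronic energy to 17.2 kcal/mol with zero-point energy. In the 488 reactions counted for this class the median correction is -2.0 kcal/mol, four in five from -2.2 kcal/mol to -1.7 kcal/mol. For a further reaction of the class: its electronic barrier less 2.0 kcal/mol, margin 0.3 kcal/mol: enough in at least four of five counted reactions. 19.4 kcal/mol less 2.0 kcal/mol leaves 17.4 kcal/mol; computed: 17.2 kcal/mol; the gap, 0.2 kcal/mol, lies inside the margin. With the geometries unchanged, a better level, ωB97M-V/def2-TZVP, gives this step an electronic barrier of 32.6 kcal/mol.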